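Consider `[NH:10]=[CH2:14].C=[C:8]=[CH:12][CH2:2]O>>C=[C:8](/[CH:12]=[CH:2]\O)[CH2:14][NH2:10]`, the first reaction, beside `C/[CH:13]=[CH:5]\N.N=[C:3]=[O:9]>>[H]/N=[C:3]1\[O:9][CH:5](N)[CH:13]1C`, the second reaction. Between the imine that takes up an allene alcohol with a shift of hydrogen and the amino alkene that closes a four-membered ring with isocyanic acid, which has the higher barrier, and how does the gap between them compare in electronic energy and in free energy?

The first reaction starts from the imine `[NH:10]=[CH2:14]` and the allene alcohol `C=[C:8]=[CH:12][CH2:2]O`. In the imine, N10 carries one hydrogen and is doubly bonded to C14, a methylene carbon. In the alcohol, a terminal methylene group is doubly bonded to C8, and C8 is doubly bonded to C12. C12 bears one hydrogen and is joined to C2, the carbon that holds the hydroxyl group and two hydrogens, one of them H2. Reading the drawing from the imine carbon, C14-C8 forms between the methylene carbon of the imine and the middle carbon of the allene. At the other end of the imine, N10-H2 forms, and on the carbon with the hydroxyl group, C2-H2 breaks. H2 thereby passes from carbon to nitrogen in the same step. Three other bonds change as drawn: C14-N10 drops to a single bond, C8-C12 drops to a single bond, and C2-C12 rises to a double bond. The double bond from C8 to the terminal methylene carbon is there on both sides of the drawing. At the transition state the reacting atoms C8, C14, N10, H2, C2 and C12 form a ring of six atoms. The product, `C=[C:8](/[CH:12]=[CH:2]\O)[CH2:14][NH2:10]`, is an open chain. It has a primary amino group on C14, which was absent at the start, and its hydroxyl group now stands on a double bond, which makes it an enol.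

The second reaction starts from the amino alkene `C/[CH:13]=[CH:5]\N` and isocyanic acid `N=[C:3]=[O:9]`. The alkene carries a methyl group on C13 and an amino group on C5. In isocyanic acid, C3 stands between a nitrogen bearing one hydrogen and O9, with a double bond to each. Two bonds form: C13-C3 and C5-O9. C5-C13 drops to a single bond, and C3-O9 drops to a single bond. The double bond from C3 to its nitrogen is there on both sides of the drawing. Every hydrogen stays on the atom that carries it at the start: on the methyl group, on C13 and C5, and on both nitrogens. At the transition state the reacting atoms C13, C3, O9 and C5 form a ring of four atoms. The product, `[H]/N=[C:3]1\[O:9][CH:5](N)[CH:13]1C`, has a four-membered ring of C3, O9, C5 and C13, with O9 between C3 and C5. Outside the ring it bears an imine nitrogen on C3, the amino group on C5 and the methyl group on C13.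

Side by side, the drawings have some things in common. In each a new carbon-carbon bond forms, and each holds a unit of cumulated double bonds: an allene in the first reaction, a nitrogen-carbon-oxygen chain in the second. They part in what stands at the end, an open chain with an enol and an amine in the first reaction, a ring with an imine on it in the second. Oxygen also has a different place in each. The hydroxyl oxygen of the first reaction stands outside the reacting atoms and keeps its bonds, while the oxygen of isocyanic acid is a ring atom of the second reaction and takes a new bond to carbon.

On how the two are matched, in the first reaction a hydrogen is among the atoms whose bonds form or break, in the second reaction none is; both start from two molecules and end as one; the two are paired because their electronic barriers lie within 5.0 kcal/mol, their heavy atoms within three, they share no molecule and are not of one class.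

All barriers here stand at ωB97M-V/def2-TZVP on geometries from B3LYP-D3(BJ)/def2-SVP in the gas phase; each barrier is counted from the separated molecules. Zero-point and thermal terms come from a frequency calculation at B3LYP-D3(BJ)/def2-SVP, at 298.15 K.

For the first reaction, in kcal/mol: 28.3 in electronic energy, 28.2 with zero-point energy, 26.9 as an enthalpy, 40.3 as a free energy (harmonic, 1 atm), 38.4 as a free energy (low modes after Grimme, 1 M).

The second reaction's barrier in kcal/mol: electronic energy 24.4; with zero-point energy 27.3; enthalpy 26.0; free energy (harmonic, 1 atm) 38.8; free energy (low modes after Grimme, 1 M) 37.3.

At 298.15 K a move of the standard state from 1 atm to 1 M takes 1.9 kcal/mol (RT ln 24.46) off both free-energy barriers: two molecules become one saddle point in each reaction. Apart from the standard state, the last step moves the first reaction's barrier by 0.0 and the second's by +0.4 kcal/mol: the low modes' treatment after Grimme.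

In electronic energy the first reaction's barrier is the higher by 3.9 kcal/mol, in free energy (low modes after Grimme, 1 M) by 1.1 kcal/mol: the gap has shrunk by 2.8 kcal/mol. Zero-point energy gives -3.0, the step to enthalpy 0.0, the step to free energy +0.6 and the last step -0.4 kcal/mol to the first reaction's barrier less the second's; a plus raises the first reaction's barrier against the second's. The largest of the four parts is that of zero-point energy; in 57 of every 100 pairs of this kind (a hydrogen at the changing bonds in one reaction alone; both from two molecules to one) chosen as this one is, computed alike, in which one step leads at all, the same step leads; the parts of zero-point energy and of the step to free energy have opposite signs. With zero-point energy the first reaction's barrier changes by -0.1 and the second reaction's by +2.9 kcal/mol: the lower step is the first reaction's.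

In the allene alcohol, C2-H2 breaks on the carbon that bears the hydroxyl group, next to C12.

As drawn, the first reaction starts with nine bonds to hydrogen, the second with eight. Above 2,500 cm-1 the first reaction has nine modes in the two separate molecules and eight at the saddle point, the second eight and eight; in both the first count equals the number of bonds to hydrogen atoms; in the first reaction one bond to hydrogen breaks, C2-H2, and one such mode is missing at the saddle point; in the second reaction none breaks and none is missing. The modes above 2,500 cm-1 move the first reaction's barrier by -3.9 and the second's by -0.2 kcal/mol: the first reaction's part is the lower; all other modes together move the first's by +3.8 and the second's by +3.1 kcal/mol. In the first reaction all other modes together give back about what the modes above 2,500 cm-1 take. In this pair, as in 67 of 100 of its kind, the lower zero-point step is that of the reaction with a hydrogen among the atoms whose bonds form or break; here every pair of the kind is counted, whichever step leads, and only the two zero-point steps are compared.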